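Notes to self on one step, so that I can reread the reasoning later. The forecaster could see the structures, the list of bonds that change, the level and the medium. What it could not see was any number from the calculation: no length, no energy, no orbital level. Everything in the next stretch is therefore reasoning from drawings alone.

Here is the step as drawn: `CCC[C:7]#[N+:9][S-:2].c1csc([CH:3]=[CH2:8])c1>>CCC[C:7]1=[N:9][S:2][C@H:3](c2cccs2)[CH2:8]1`.

As drawn, from left to right, this step is a 1,3-dipolar cycloaddition of a nitrile sulfide to an alkene.

Partner A is `CCC[C:7]#[N+:9][S-:2]`, which bears S2, C7 and N9, and partner B is `[CH2:8]=[CH:3]c1cccs1`, which bears C3 and C8.

Reading the drawing first. In partner A, C7 carries the propyl chain and is drawn triple-bonded to N9. N9 bears the formal plus charge and S2 the formal minus charge. In partner B, C3 carries the thiophene ring, attached through the ring carbon next to the ring sulfur, and C8 is the terminal methylene end. Two bonds form, C7-C8 and S2-C3. C8-C3 drops to a single bond, and C7-N9 goes from drawn triple to drawn double. The product is a five-membered ring of one sulfur, one nitrogen and three carbons. In it, C3 stands between S2 and C8 with the thienyl ring still attached, and C7 stands between C8 and N9 with the propyl chain.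

Now the forecast. The forecaster reasoned that the thienyl ring would stabilize positive or radical character at C3, so that C3 should lag in bond formation. It expected the open methylene end C8 to take the more advanced bond to C7. The forecaster judged that a large, soft sulfur could engage across a long distance. C7-C8 should then be clearly the shorter of the two contacts at the transition state, and the forecaster guessed a definite length for each. The forecaster pictured partner A as a fragile, high-energy dipole with a narrow frontier gap. It thought of partner B as an electron-rich conjugated alkene. The forecaster judged the orbital pairing of the two partners to be good. The forecaster inferred a barrier height from this pairing and counted it from the complex of the two partners. The forecaster concluded that a quite exothermic step with long forming bonds should have an early transition state.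

On to the calculation. The path runs in one stage, and its saddle point has a single imaginary frequency of 354i cm-1.

Frontier orbitals next. The calculation places the HOMO of partner A at -5.7 eV at B3LYP-D3(BJ)/def2-SVP and the LUMO of partner A at -0.2 eV at B3LYP-D3(BJ)/def2-SVP. On the other partner lie the HOMO of partner B at -6.0 eV at B3LYP-D3(BJ)/def2-SVP and the LUMO of partner B at -1.3 eV at B3LYP-D3(BJ)/def2-SVP. Across the pair, the gap from the HOMO of partner B to the LUMO of partner A at B3LYP-D3(BJ)/def2-SVP, 5.7 eV, is larger than the gap from the HOMO of partner A to the LUMO of partner B at B3LYP-D3(BJ)/def2-SVP, 4.4 eV.

Energies need their convention: unless something else is named, an energy here is an electronic energy at ωB97M-V/def2-TZVP on geometries from B3LYP-D3(BJ)/def2-SVP in the gas phase, and a barrier is counted from the complex of the two partners. For this step the calculation arrives at a barrier in electronic energy above the complex of the two partners at ωB97M-V/def2-TZVP//B3LYP-D3(BJ)/def2-SVP in the gas phase that comes to 17.1 kcal/mol. The blind forecast of 11.0 kcal/mol for the barrier in electronic energy above the complex of the two partners at ωB97M-V/def2-TZVP//B3LYP-D3(BJ)/def2-SVP in the gas phase came out 6.1 kcal/mol too low. Over the whole step there is a reaction energy of -38.9 kcal/mol in electronic energy between the minima at the two ends of the path at ωB97M-V/def2-TZVP//B3LYP-D3(BJ)/def2-SVP in the gas phase.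

Geometry of the saddle point now, one contact at a time. The optimised structure has C7-C8 measuring 2.18 Å at the transition state. The forecast of 2.20 Å for C7-C8 came out 0.02 Å too long, which counts as a hit. The other forming bond shows S2-C3 measuring 2.94 Å. The forecast of 2.65 Å for S2-C3 came out 0.29 Å too short. For comparison, the closed ring has C7-C8 measuring 1.52 Å at the product end of the path and S2-C3 measuring 1.89 Å.

A word on terms for the last question: by bond order is meant the Wiberg bond order in the IAO basis, by charge the IAO charge, at B3LYP-D3(BJ)/def2-SVP. At the saddle point the forming bonds carry a bond order of 0.31 for C7-C8 at the transition state and a bond order of 0.19 for S2-C3. The two bonds already present in the partners carry a bond order of 2.18 for C7-N9 and a bond order of 1.58 for C8-C3. As percentages, C7-C8 stands at 31% of its change in bond order, and S2-C3 stands at 20% of its change in bond order. On average the two forming bonds stand at 26% of their change in bond order. The motion at the saddle point adds one more number: of the stretching of the two forming bonds in the imaginary mode, C7-C8 makes up 89%. Along the path S2-C3 lags behind C7-C8. The blind forecast that the transition state would be early holds: this is an early transition state.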